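`C[C:2]([CH:4]=[CH2:9])=[CH2:7].CNC(=O)[CH:5]=[CH2:3]`

Two carbon-carbon bonds have to be made in this step, C9-C3 and C7-C5, and none has to be broken outright. The diene `C[C:2]([CH:4]=[CH2:9])=[CH2:7]` offers its two methylene ends, C9 and C7; the methyl group stands on C2, next to C7. The alkene partner `CNC(=O)[CH:5]=[CH2:3]` offers C3, its methylene end, and C5, the carbon that bears the N-methylamide group. As the new bonds close, C9-C4, C2-C7 and C3-C5 each drop to a single bond, and C4-C2 rises to a double bond. The product `CNC(=O)[C@H:5]1[CH2:3][CH2:9][CH:4]=[C:2](C)[CH2:7]1` is a cyclohexene whose amide-bearing carbon C5 is joined to C7, so the methyl group and the amide group stand on ring carbons separated by one methylene group.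

At the saddle point the reacting atoms form a ring of six atoms, with the diene s-cis and the approach endo. This saddle point and the minima on both sides of it were optimised at B3LYP-D3(BJ)/def2-SVP in the gas phase. Every other level discussed below is a single point on those structures.

What remains open is a matter of numbers. How high is the barrier at the level of the geometries? What do the three other levels give for the same saddle point? How is the reaction energy described by each of them?

A convention is needed at this point: energies are given in electronic energy at B3LYP-D3(BJ)/def2-SVP in the gas phase, unless something else is named, and a barrier is counted from the separated molecules. For the climb to the saddle point, the barrier in electronic energy above the separated molecules in the gas phase, always with the saddle point and the minima on both sides as optimised at B3LYP-D3(BJ)/def2-SVP, comes to 10.7 kcal/mol at B3LYP-D3(BJ)/def2-SVP, 10.7 kcal/mol at B3LYP-D3(BJ)/6-31G(d), 13.3 kcal/mol at M06-2X/6-31G(d) and 17.2 kcal/mol at M06-2X/def2-TZVP.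

The reaction energies are a separate matter. The level of the geometries yields a reaction energy in electronic energy between the separate, relaxed molecules of the two sides at B3LYP-D3(BJ)/def2-SVP in the gas phase that comes to -46.8 kcal/mol. Next in the series stands a reaction energy in electronic energy between the separate, relaxed molecules of the two sides at B3LYP-D3(BJ)/6-31G(d)//B3LYP-D3(BJ)/def2-SVP in the gas phase that comes to -46.9 kcal/mol. The third level returns a reaction energy in electronic energy between the separate, relaxed molecules of the two sides at M06-2X/6-31G(d)//B3LYP-D3(BJ)/def2-SVP in the gas phase that comes to -51.9 kcal/mol. The fourth level supplies a reaction energy in electronic energy between the separate, relaxed molecules of the two sides at M06-2X/def2-TZVP//B3LYP-D3(BJ)/def2-SVP in the gas phase that comes to -45.2 kcal/mol.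

The shifts of the barrier are taken in the same order of levels. Set against B3LYP-D3(BJ)/def2-SVP, B3LYP-D3(BJ)/6-31G(d)//B3LYP-D3(BJ)/def2-SVP moves the barrier, counted from the separated molecules, by 0.0 kcal/mol, which counts as about the same, both in electronic energy in the gas phase. Set against B3LYP-D3(BJ)/def2-SVP, M06-2X/6-31G(d)//B3LYP-D3(BJ)/def2-SVP raises the barrier, counted from the separated molecules, by 2.7 kcal/mol, both in electronic energy in the gas phase. Set against B3LYP-D3(BJ)/def2-SVP, M06-2X/def2-TZVP//B3LYP-D3(BJ)/def2-SVP raises the barrier, counted from the separated molecules, by 6.5 kcal/mol, both in electronic energy in the gas phase.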